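Student: How high is the barrier when `C[C:7](=[O:3])[O:1][C:9](=[O:4])[C:6](N)=O` gives carbon monoxide, and what does the saddle point look like?

Tutor: Let us begin with somebody who saw only the structures. The forecaster thought at once of a single step in which C9 would be expelled with O4 as carbon monoxide. The forecaster pictured the carbamoyl carbon swinging over to the acetyl oxygen while both bonds to C9 would stretch. The forecaster judged the electronic match of the attacking oxygen and the migrating carbon to be weak, and it reasoned that the amino group would weaken it further. The forecaster argued that two sigma bonds to one carbon would have to be cleaved, so the barrier was expected to be that of a demanding thermal decomposition. For the geometry, both bonds to C9 were expected to be lengthened yet still present. The forecaster reasoned that the bond to oxygen should be the less extended of the two because it is the shorter one in the reactant. With the new bond to oxygen expected to be partly made, the forecaster concluded that the transition state would be central.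

Now read the structures yourself. The labelled reaction is `C[C:7](=[O:3])[O:1][C:9](=[O:4])[C:6](N)=O>>[O+:4]#[C-:9].C[C:7]([O:3][C:6](N)=O)=[O:1]`. In the reactant, C9 is bonded to O1, to C6 and to O4, and C7 holds both O1 and O3. Between reactant and products, C6-O3 forms, C9-C6 breaks and C9-O1 breaks. In the product `C[C:7](=[O:1])[O:3][C:6](N)=O`, the acetyl group is tied to C6 through O3. The reacting atoms form a ring of five atoms at the transition state.

The geometry comes next. At the saddle point the calculation gives lengths of 1.69 Å for C6-O3 and 1.79 Å for C9-C6 and 1.91 Å for C9-O1 at the transition state. The forecaster's guess that C9-O1 would be less extended than C9-C6 does not hold. A word on terms before the bonding: by bond order is meant the Wiberg bond order in the IAO basis, by charge the IAO charge, at B3LYP-D3(BJ)/def2-SVP on the data set's geometries. On these terms the calculation gives a C6-O3 bond order of 0.51 at the transition state, and for the two bonds to C9, the bond order of C9-C6 at the transition state, 0.58, is larger than that of C9-O1, 0.36. On how far each has come: C6-O3 has made 56% of its change in bond order at the transition state, C9-C6 has made 33% of its change in bond order, and C9-O1 has made 63% of its change in bond order. On average the three forming and breaking bonds stand at 51% of their change in bond order. The two oxygens of the acetyl group show up as well, with a C7-O3 bond order of 1.34 and a C7-O1 bond order of 1.49. The departing fragment shows a C9-O4 bond order of 2.27.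

Then the energies, and a convention for them: unless something else is named, an energy here is an electronic energy at B3LYP-D3/TZVP in the gas phase, and a barrier is counted from the reactant as the data set optimised it on its own. The energies are the RGD1 data set's own, at B3LYP-D3/TZVP; the set assigned the saddle point to this reaction with a trained classifier and reports no path followed from it at a DFT level; bond orders and charges are ours, at B3LYP-D3(BJ)/def2-SVP on the data set's geometries. For the step as written the calculation gives a barrier of 47.5 kcal/mol in electronic energy at B3LYP-D3/TZVP in the gas phase (above the reactant as the data set optimised it on its own). For the two sides it gives a reaction energy of 7.0 kcal/mol in electronic energy at B3LYP-D3/TZVP in the gas phase (between the molecules of the two sides, each as the data set optimised it on its own). For the way back it gives a 40.5 kcal/mol reverse barrier in electronic energy at B3LYP-D3/TZVP in the gas phase (above the separate products, each as the data set optimised it on its own).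

Now the verdicts, one at a time. On the height: the blind forecast of 45.0 kcal/mol for the barrier in electronic energy at B3LYP-D3/TZVP in the gas phase (above the reactant as the data set optimised it on its own) came out 2.5 kcal/mol too low. On the carbon-carbon bond: the blind forecast of 2.05 Å for C9-C6 at the transition state came out 0.26 Å too long. On the bond from C9 to the anhydride oxygen: the forecast of 1.90 Å for C9-O1 came out 0.01 Å too short, which counts as a hit. On the position of the saddle point: the blind forecast that the transition state would be central holds: the transition state is central.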